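Given `CN(C)C(=O)[CH:3]=[N+:5]=[N-:2].C[C:9]#[C:6]C=O>>CN(C)C(=O)[C@@H:3]1[N:5]=[N:2][C:9](C)=[C:6]1C=O`, which bonds change along the path from the two partners to the ring, where does the transition state lie and how high is the barrier?

The reacting atoms form a ring of five atoms: C3, N5 and N2 from the diazo compound `CN(C)C(=O)[CH:3]=[N+:5]=[N-:2]`, C9 and C6 from the alkyne `C[C:9]#[C:6]C=O`. In the diazo compound, C3 carries one hydrogen and, through its carbonyl carbon, the dimethylamide group, and it is doubly bonded to N5. N5 bears the formal positive charge, and N2, at the end of the chain, bears the formal negative charge. In the alkyne, C6 and C9 share the triple bond; C9 carries the methyl group and C6 the aldehyde group.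

Two bonds form: C3-C6 and N2-C9. Each joins one end of the three-atom chain to one carbon of the triple bond, so the chain and the two alkyne carbons close into one ring. C3-N5 drops to a single bond. C6-C9 is triple as drawn in the alkyne and double as drawn in the ring of `C[C:9]1=[C:6](C=O)[C@H:3](C(=O)N(C)C)[N:5]=[N:2]1`, where C3 keeps its hydrogen and its dimethylamide group, and where N5 and N2 stand joined by a double bond and carry no formal charge.

The step drawn here, read from left to right, is a 1,3-dipolar cycloaddition of a diazo compound to an alkyne.

Now to the path itself. What follows is electronic energy at B3LYP-D3(BJ)/def2-SVP in the gas phase, with each barrier counted from the complex of the two partners, wherever nothing else is named. The bond orders are of Wiberg's kind, in the IAO basis and the charges are IAO charges.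

The atoms to look at are the pairs C3, C6 and N2, C9. At 1% of the stretch of the path in which the bonds change, the electronic energy at B3LYP-D3(BJ)/def2-SVP in the gas phase is 10.2 kcal/mol above the complex of the two partners, with C3-C6 at 2.59 Å (bond order 0.07), N2-C9 at 2.70 Å (0.05).

Where does the transition state lie? 34% of the stretch of the path in which the bonds change lies before the transition state. For C3, C6, N2 and C9 at the transition state, at 34% of the stretch of the path in which the bonds change, the electronic energy at B3LYP-D3(BJ)/def2-SVP in the gas phase is 18.2 kcal/mol above the complex of the two partners, with C3-C6 at 2.19 Å (bond order 0.32), N2-C9 at 2.34 Å (0.25).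

How high is the barrier? The calculation gives a barrier that comes to 18.2 kcal/mol above the complex of the two partners, in electronic energy at B3LYP-D3(BJ)/def2-SVP in the gas phase. Beside it stands a barrier that comes to 20.5 kcal/mol above the complex of the two partners, in electronic energy at ωB97M-V/def2-TZVP//B3LYP-D3(BJ)/def2-SVP in the gas phase.

How far have C3-C6 and N2-C9 come at the transition state, counted over both bonds? The two forming bonds have made 27% of their change in bond order at the transition state, on average: by that measure (under 40% early, over 60% late) it is early; where it lies on the way, in per cent of the stretch, is another measure. Along the path the bonds change in one stage.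

At 34% of the stretch of the path in which the bonds change, the path is not yet at its end: the energy there lies 62.3 kcal/mol above the minimum at the product end of the path. The step has a reaction energy that comes to -44.1 kcal/mol between the minima at the two ends of the path, in electronic energy at B3LYP-D3(BJ)/def2-SVP in the gas phase.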